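`CC/[CH:9]=[CH:1]/[CH:7]=[CH2:6].N#C[C:2]#[CH:4]>>CC[C@H:9]1[CH:1]=[CH:7][CH2:6][C:2](C#N)=[CH:4]1`

`c1csc(/[CH:9]=[CH:1]/[CH:7]=[CH2:6])c1.N#C[C:2]#[CH:4]>>N#C[C:2]1=[CH:4][C@@H:9](c2cccs2)[CH:1]=[CH:7][CH2:6]1`

As drawn, from left to right, either reaction is a Diels-Alder reaction with an alkyne as the dienophile.

The single change between the two structures is the group on C9: the ethyl member carries an ethyl group there, and the 2-thienyl member carries a thiophene ring bonded through the ring carbon next to sulfur. Each diene is an open chain of four carbons, running C6, C7, C1, C9, with C6 as its methylene end. The partner is the same in both reactions: a terminal alkyne with C2 bearing the cyano group and C4 bearing a hydrogen. In both reactions, C6-C2 and C9-C4 form and no bond breaks. C6-C7 and C1-C9 each drop to a single bond, C7-C1 rises to a double bond, and the triple bond C2-C4 drops to a double bond. The varied group thus stands directly on C9, an atom that gains a new bond. Each product is a six-membered carbocycle with the ring sequence C6, C7, C1, C9, C4, C2. It is a cyclohexadiene with double bonds at C7-C1 and C2-C4, a methylene at C6 and the cyano group on C2. C9 is now a stereocentre bearing the ethyl or 2-thienyl group.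

One set of geometries, from the gas phase, serves both media; a barrier means, for both members, the height above the separated molecules; the numbers compared are electronic energies at B3LYP-D3(BJ)/def2-SVP; gaps of 1.0 kcal/mol or less are left uncalled. In the gas phase one finds a barrier of 13.4 kcal/mol for the ethyl member and of 14.3 kcal/mol for the 2-thienyl member; with 0.9 kcal/mol between the two, the barriers are too close to call. For the ethyl member the barrier in a conductor-like polarizable continuum model of toluene is 13.1 kcal/mol, for the 2-thienyl member it is 14.4 kcal/mol: the two lie 1.3 kcal/mol apart, and the ethyl member has the lower barrier. The ethyl member's barrier moves by -0.3 kcal/mol from the gas phase to the conductor-like model of toluene, the 2-thienyl member's by +0.1 kcal/mol; the gap between the two, counted as the 2-thienyl member's barrier less the ethyl member's, changes from +0.9 kcal/mol to +1.3 kcal/mol, by 0.4 kcal/mol. Over 210 counted pairs, made of 233 reactions of this class, the sizes of the moves have these medians: 0.3 kcal/mol for a barrier, 0.2 kcal/mol for a gap; for eight of ten gaps the move is 0.5 kcal/mol or less; of the 135 pairs with a called gap in the gas phase the order is the same in the conductor-like model of toluene for 126, the other way round for none and too close to call for 9; this pair is one of those counted. If a further pair of this class is in question, what the gap is in the gas phase serves as the estimate in the conductor-like model of toluene, and eight of ten stay within 0.5 kcal/mol of that; a barrier by itself moves by 0.3 kcal/mol in the median, more than a gap (0.2 kcal/mol) but less than twice as far; what is counted is what the change of medium does to a pair's gap, not the error of the continuum model. Here the gap moves by 0.4 kcal/mol, which is within the allowance of 0.5 kcal/mol; in the gas phase the two are too close to call; in the conductor-like model of toluene the ethyl member has the lower barrier.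

How often such an estimate holds was counted on some computed cases of the class; for further cases it may hold less often.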